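Begin with the ring of atoms in which the bonds change, in the step `[CH2:5]=[N+:8]=[N-:2].CC(C)[C:4]#[C:6]C>>CC(C)[C:4]1=[C:6](C)[N:2]=[N:8][CH2:5]1`: at the saddle point, the reacting atoms form a ring of five atoms, C5, N8, N2, C6 and C4. The step drawn here, read from left to right, is a 1,3-dipolar cycloaddition of a diazo compound to an alkyne.

Which bonds must form? You can read them off the two sides. C5, the methylene carbon of the left-hand molecule, forms C5-C4 to the alkyne carbon that carries the isopropyl group. N2, the terminal nitrogen, forms N2-C6 to the alkyne carbon that carries the methyl group. What else changes in the drawing? C5-N8 drops to a single bond, and C4-C6, triple on the left, stands double in the product.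

Where was the geometry found? The saddle point and the minima on both sides were optimised at B3LYP-D3(BJ)/def2-SVP, and every other level you meet in this case is a single point on those geometries. So two questions stand open. How high is the barrier at each level? And how far apart do the numbers of the levels lie?

One note before we start: unless something else is named, an energy here is an electronic energy at B3LYP-D3(BJ)/def2-SVP in the gas phase and a barrier is counted from the separated molecules.

Take the geometry's own level to begin with: there the step has a barrier of 16.2 kcal/mol above the separated molecules, in electronic energy at B3LYP-D3(BJ)/def2-SVP in the gas phase. What do you get with the dispersion term left off? That single point gives a barrier of 22.6 kcal/mol above the separated molecules, in electronic energy at B3LYP/def2-SVP//B3LYP-D3(BJ)/def2-SVP in the gas phase. Next come three single points that share a functional and differ in basis set, and you take them one basis set after another. The opening one of the three gives a barrier of 17.7 kcal/mol above the separated molecules, in electronic energy at M06-2X/6-31G(d)//B3LYP-D3(BJ)/def2-SVP in the gas phase. The second brings a barrier of 19.3 kcal/mol above the separated molecules, in electronic energy at M06-2X/6-311+G(d,p)//B3LYP-D3(BJ)/def2-SVP in the gas phase. The third brings a barrier of 21.3 kcal/mol above the separated molecules, in electronic energy at M06-2X/def2-TZVP//B3LYP-D3(BJ)/def2-SVP in the gas phase.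

And the far end of the step? Walk through the same levels in the same order. The geometry's own level has a reaction energy of -53.3 kcal/mol between the separate, relaxed molecules of the two sides, in electronic energy at B3LYP-D3(BJ)/def2-SVP in the gas phase. With the dispersion term left off, you read a reaction energy of -46.6 kcal/mol between the separate, relaxed molecules of the two sides, in electronic energy at B3LYP/def2-SVP//B3LYP-D3(BJ)/def2-SVP in the gas phase. The three remaining single points give, in turn, a reaction energy of -58.9 kcal/mol between the separate, relaxed molecules of the two sides, in electronic energy at M06-2X/6-31G(d)//B3LYP-D3(BJ)/def2-SVP in the gas phase. Then comes a reaction energy of -53.5 kcal/mol between the separate, relaxed molecules of the two sides, in electronic energy at M06-2X/6-311+G(d,p)//B3LYP-D3(BJ)/def2-SVP in the gas phase. The third has a reaction energy of -50.8 kcal/mol between the separate, relaxed molecules of the two sides, in electronic energy at M06-2X/def2-TZVP//B3LYP-D3(BJ)/def2-SVP in the gas phase.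

Now set the barriers beside the geometry's own level, one at a time. What does the dispersion term do? At B3LYP-D3(BJ)/def2-SVP, in electronic energy, the D3(BJ) dispersion term lowers the barrier, counted from the separated molecules, by 6.4 kcal/mol. Then take the basis sets in the order you have just used. Going from B3LYP-D3(BJ)/def2-SVP to M06-2X/6-31G(d)//B3LYP-D3(BJ)/def2-SVP, in electronic energy in the gas phase, raises the barrier, counted from the separated molecules, by 1.5 kcal/mol. For the second of the three, going from B3LYP-D3(BJ)/def2-SVP to M06-2X/6-311+G(d,p)//B3LYP-D3(BJ)/def2-SVP, in electronic energy in the gas phase, raises the barrier, counted from the separated molecules, by 3.1 kcal/mol. And for the third, going from B3LYP-D3(BJ)/def2-SVP to M06-2X/def2-TZVP//B3LYP-D3(BJ)/def2-SVP, in electronic energy in the gas phase, raises the barrier, counted from the separated molecules, by 5.1 kcal/mol.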